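What struck the forecaster in the structures of `CC[N+:6](=[CH2:3])[O-:8].CCC(=O)[C:2](C)=[CH2:5]>>CCC(=O)[C@@:2]1(C)[O:8][N:6](CC)[CH2:3][CH2:5]1`? The forecaster's first thought was that the ketone on C2 would make the alkene electron-poor. As drawn, from left to right, this step is a 1,3-dipolar cycloaddition of a nitrone to an alkene. Partner A is `[CH2:3]=[N+:6]([O-:8])CC`, which bears C3, N6 and O8, and partner B is `[CH2:5]=[C:2](C)C(=O)CC`, which bears C2 and C5.

You can read the rest off the drawing. C3 is a bare methylene end, and so is C5, while C2 carries a methyl group and the propanoyl group. C3-C5 and O8-C2 are the two bonds that form, and they close a ring of five atoms. C3-N6 drops to a single bond, and C5-C2 drops to a single bond as well.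

Now follow the forecaster from there. The forecaster reasoned that C3 would reach for the bare end C5. It concluded that this bond should be the more advanced one and stay short. It expected the methyl and propanoyl groups to push back against O8 as it neared C2, and that bond should lag and stay long. What about the cost of the step? The forecaster thought the ketone would help. It expected the new quaternary centre at C2 and the disubstituted alkene to raise the cost. And the look of the transition state? The forecaster pictured C3-C5 roughly midway there and O8-C2 decidedly earlier. It concluded that the transition state would be central overall.

Now you turn to the calculation. Start at the saddle point, which has a single imaginary frequency of 414i cm-1. In that motion, of the stretching of the two forming bonds in the imaginary mode, C3-C5 makes up 84%. How long is the carbon-carbon contact at this point? The optimised structure has C3-C5 at 2.05 Å at the transition state. The forecast of 2.12 Å for C3-C5 is 0.07 Å longer than the calculated value and counts as a hit. In the product the same bond stands as C3-C5 at 1.54 Å at the product end of the path.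

And the carbon-oxygen contact? The other forming bond appears as O8-C2 at 2.30 Å at the transition state. The forecast of 2.45 Å for O8-C2 is 0.15 Å longer than the calculated value and counts as a hit. The product end closes it up as O8-C2 at 1.42 Å at the product end of the path.

Lengths are one measure, and you will want a second. The charges are IAO charges and the bond orders are of Wiberg's kind, in the IAO basis, at B3LYP-D3(BJ)/def2-SVP. How far have the new bonds come? The saddle point carries C3-C5 with a bond order of 0.47 at the transition state and O8-C2 with a bond order of 0.25. Among the bonds already present, the computed structure has C3-N6 with a bond order of 1.33, C5-C2 with a bond order of 1.45 and N6-O8 with a bond order of 1.25. C3-C5 stands at 46% of its change in bond order, and O8-C2 stands at 26% of its change in bond order. On average the two forming bonds stand at 36% of their change in bond order. The blind forecast that the transition state would be central does not hold: the transition state is early.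

Next, look at the electrons passing between the molecules. Partner A has given up 0.05 e of charge at the transition state, and partner B has taken up 0.05 e of charge at the transition state. On the orbital side, the gap from the HOMO of partner A to the LUMO of partner B at B3LYP-D3(BJ)/def2-SVP, 4.5 eV, is smaller than the gap from the HOMO of partner B to the LUMO of partner A at B3LYP-D3(BJ)/def2-SVP, 6.2 eV.

That leaves the energy, so let us fix our terms. Unless something else is named, an energy here is an electronic energy at M06-2X/def2-TZVP on geometries from B3LYP-D3(BJ)/def2-SVP in the gas phase and a barrier is counted from the complex of the two partners. What does it cost to bend the two molecules into their saddle-point shapes, and what comes back? The 14.8 kcal/mol of electronic energy to distort partner A, the 10.5 kcal/mol of electronic energy to distort partner B and the electronic interaction energy of -22.7 kcal/mol between them add up to the barrier of 2.6 kcal/mol in electronic energy above the separated molecules at B3LYP-D3(BJ)/def2-SVP in the gas phase. Across the whole step the calculation has a reaction energy of -27.7 kcal/mol in electronic energy between the minima at the two ends of the path at M06-2X/def2-TZVP//B3LYP-D3(BJ)/def2-SVP in the gas phase. How high is the climb from the complex? The step has to clear a barrier that comes to 17.5 kcal/mol in electronic energy above the complex of the two partners at M06-2X/def2-TZVP//B3LYP-D3(BJ)/def2-SVP in the gas phase. The blind forecast of 14.0 kcal/mol for the barrier in electronic energy above the complex of the two partners at M06-2X/def2-TZVP//B3LYP-D3(BJ)/def2-SVP in the gas phase lies 3.5 kcal/mol under the calculated value. This step's numbers are for its exo transition state.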